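The forecaster thought of the difluoromethyl group before anything else. What has to be known, though, is what the drawing holds: `FC(F)[CH2:1][OH:8].C[C:6](C)=[N:2]CC#N>>FC(F)[CH:1]=[O:8].C[CH:6](C)[NH:2]CC#N`. The step drawn here, read from left to right, is an uncatalysed transfer of two hydrogens from an alcohol to an imine. Partner A is `[OH:8][CH2:1]C(F)F`, which bears C1, H1, O8 and H8, and partner B is `C[C:6](C)=[N:2]CC#N`, which bears N2 and C6.

Reading the labels, C1 carries H1 and O8, and O8 carries H8. C6 is the imine carbon with its two methyl groups, and N2 carries the cyanomethyl group. Two bonds form, H1-C6 and H8-N2, and two break, H1-C1 and O8-H8. C1-O8 rises to a double bond, and C6-N2 drops to a single bond.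

What would somebody expect from these structures alone? The forecaster reasoned that the difluoromethyl group would pull electron density away from C1. That should make H1 a poor hydride donor, and it should make the aldehyde a high-energy carbonyl. The forecaster concluded that the step would be uphill, and it reasoned that the transition state would be pushed toward the product side. On the imine, the two methyl groups were expected to make C6 less electrophilic. The cyanomethyl group should weaken N2 as a proton acceptor. The forecaster judged the step demanding with no metal or acid to polarize the imine, and it guessed a figure for the barrier. A late transition state should have H1-C6 already fairly short. O8-H8 should be clearly stretched, with the proton on its way to nitrogen. The forecaster guessed a length for each, and it concluded that the transition state would be late.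

Three things need testing here: the height of the barrier, two lengths at the saddle point, and the position of that saddle point on the path. A prior question comes up too. Is there an intermediate to reckon with, or one barrier to cross? Along the path the bonds change in one stage, and the saddle point shows a single imaginary frequency of 852i cm-1.

Any figure for the climb needs its terms stated. What follows is free energy (harmonic, 1 M) at ωB97M-V/def2-TZVP on geometries from B3LYP-D3(BJ)/def2-SVP in the gas phase, with each barrier counted from the complex of the two partners, wherever nothing else is named. What does it cost to bend each partner into its saddle-point shape, and what comes back from their contact? The electronic distortion energy of partner A at B3LYP-D3(BJ)/def2-SVP in the gas phase, 70.9 kcal/mol, is larger than that of partner B, 10.8 kcal/mol. Their contact brings an electronic interaction energy of -63.6 kcal/mol between the two distorted partners at the transition state at B3LYP-D3(BJ)/def2-SVP in the gas phase. What do the orbital levels look like? The computed partners have the HOMO of partner A at -7.9 eV at B3LYP-D3(BJ)/def2-SVP and the LUMO of partner B at -0.6 eV at B3LYP-D3(BJ)/def2-SVP. The gap from the HOMO of partner A to the LUMO of partner B at B3LYP-D3(BJ)/def2-SVP, 7.3 eV, is smaller than the gap from the HOMO of partner B to the LUMO of partner A at B3LYP-D3(BJ)/def2-SVP, 8.1 eV. And the barrier itself, from one method to the next? The barrier in free energy (harmonic, 1 M) above the complex of the two partners in the gas phase, always with the saddle point and the minima on both sides as optimised at B3LYP-D3(BJ)/def2-SVP, comes to 31.2 kcal/mol at B3LYP-D3(BJ)/def2-SVP, 39.2 kcal/mol at M06-2X/6-311+G(d,p), 39.2 kcal/mol at M06-2X/def2-TZVP, 34.7 kcal/mol at ωB97X-D/def2-SVP and 39.1 kcal/mol at ωB97M-V/def2-TZVP. The blind forecast of 36.0 kcal/mol for the barrier in free energy (harmonic, 1 M) above the complex of the two partners at ωB97M-V/def2-TZVP//B3LYP-D3(BJ)/def2-SVP in the gas phase was 3.1 kcal/mol too low.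

A barrier alone leaves the shape of the saddle point open. Where does H1 stand? Its old bond in the calculation shows an H1-C1 distance of 1.11 Å at the reactant end of the path against an H1-C1 distance of 1.26 Å at the transition state. Its new bond has an H1-C6 distance of 1.11 Å at the product end of the path against an H1-C6 distance of 1.52 Å at the transition state. The forecast of 1.40 Å for H1-C6 was 0.12 Å too short.

Where does H8 stand? The computed structures have an O8-H8 distance of 0.98 Å at the reactant end of the path against an O8-H8 distance of 1.42 Å at the transition state. The forecast of 1.20 Å for O8-H8 was 0.22 Å too short. On the nitrogen side, the optimised saddle point has an H8-N2 distance of 1.12 Å against an H8-N2 distance of 1.02 Å at the product end of the path.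

Can these four distances be put on one scale? By bond order is meant the Wiberg bond order in the IAO basis, by charge the IAO charge, at B3LYP-D3(BJ)/def2-SVP. The bond order of H8-N2 at the transition state, 0.64, is larger than that of H1-C6, 0.31. The bond order of O8-H8 at the transition state, 0.25, is smaller than that of H1-C1, 0.59. Does charge pass between the partners along the way? Partner B has given up 0.06 e of charge at the transition state, and partner A has taken up 0.06 e of charge at the transition state. How much of its journey has each bond made? H1-C6 has covered 34% of the way to its product bond order at the transition state, and H1-C1 has covered 37% of the way to its product bond order. For the pair at H8, O8-H8 has covered 69% of the way to its product bond order, and H8-N2 has covered 68% of the way to its product bond order. The four forming and breaking bonds have made 52% of their change in bond order on average, with a synchronicity of 0.79 at the transition state. The blind forecast that the transition state would be late does not hold: this is a central transition state.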